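Methyl member: `[CH:7]#[N+:5][NH-:9].C[C:1](C)=[CH2:6]>>C[C:1]1(C)[CH:7]=[N:5][NH:9][CH2:6]1`

Cyano member: `[CH:7]#[N+:5][NH-:9].C[C:1](C#N)=[CH2:6]>>C[C@:1]1(C#N)[CH:7]=[N:5][NH:9][CH2:6]1`

The two reactions drawn here belong to one class: read from left to right, each is a 1,3-dipolar cycloaddition of a nitrile imine to an alkene.

One group is swapped: C1 of the alkene carries two methyl groups in the methyl member, and in the cyano member a cyano group stands in place of one of them. The nitrile imine is the same molecule in both reactions, a chain of C7, N5 and N9, with a formal positive charge on N5, a formal negative charge on N9 and one hydrogen on each end atom. The alkene has its double bond between C1 and C6, and C6 is a methylene end. In both reactions two bonds form, C7-C1 and N9-C6, and no bond breaks. C1-C6 drops to a single bond, and C7-N5 drops to a double bond. The changed group sits directly on C1, an atom of the new C7-C1 bond. Each product is a five-membered ring of C1, C7, N5, N9 and C6, with C1 still bearing the methyl group and its partner, methyl or cyano.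

The zero of both barriers is the separated molecules; a gap is called only where it is larger than 1.0 kcal/mol; each structure is the one optimised at B3LYP-D3(BJ)/def2-SVP, whatever the level of its energy; the numbers compared are electronic energies in the gas phase.

At B3LYP-D3(BJ)/def2-SVP one finds a barrier of 8.5 kcal/mol for the methyl member and of 4.6 kcal/mol for the cyano member, a gap of 3.9 kcal/mol with the cyano member as the lower.

For the methyl member the barrier at ωB97M-V/def2-TZVP is 11.8 kcal/mol, for the cyano member it is 7.5 kcal/mol, a gap of 4.3 kcal/mol with the cyano member as the lower.

The change from B3LYP-D3(BJ)/def2-SVP to ωB97M-V/def2-TZVP moves the methyl member's barrier by +3.3 kcal/mol and the cyano member's by +2.9 kcal/mol; the gap, the cyano member's barrier less the methyl member's, goes from -3.9 kcal/mol to -4.3 kcal/mol: a move of 0.4 kcal/mol.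

Across 52 counted pairs of 65 reactions in this class, a barrier's move has a median size of 3.6 kcal/mol, a gap's move one of 0.2 kcal/mol, and eight of ten gaps move by no more than 0.4 kcal/mol; among the 33 pairs with a called gap at B3LYP-D3(BJ)/def2-SVP the order is the same at ωB97M-V/def2-TZVP for 32, the other way round for none and too close to call for 1; this pair is among those counted.

For a further pair of this class, take the gap at B3LYP-D3(BJ)/def2-SVP as the estimate of the gap at ωB97M-V/def2-TZVP, usually to within 0.4 kcal/mol; a barrier by itself moves by 3.6 kcal/mol in the median, at least twice as far as a gap (0.2 kcal/mol); these numbers are on the change of level alone, not on how true either level is.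

Worked on this pair: a move of 0.4 kcal/mol, within the allowance of 0.4 kcal/mol; the cyano member has the lower barrier at B3LYP-D3(BJ)/def2-SVP and at ωB97M-V/def2-TZVP alike: the order holds.

How often such an estimate holds was counted on some computed cases of the class; for further cases it may hold less often.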